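Notes to self on `C[CH2:3]C.N[O:6][CH:5]=O>>C[CH:3](C)[CH:5]=O.N[OH:6]`, starting from what is drawn. In `C[CH2:3]C` the reacting carbon C3 is the middle carbon of the chain: it carries two methyl groups, the hydrogen H3 and one further hydrogen that stays where it is. In `N[O:6][CH:5]=O` the carbon C5 is a formyl carbon, with its own hydrogen and a double bond to an oxygen that plays no listed part. C5 is singly bonded to O6, and O6 in turn carries the amino group. The products are `C[CH:3](C)[CH:5]=O` and `N[OH:6]`, so the formyl group ends up on C3 and H3 ends up on O6.

Bookkeeping of the bonds. C3-C5 forms and H3-O6 forms. C3-H3 breaks and C5-O6 breaks. The reacting atoms are C3, H3, O6 and C5, and at the transition state they form a ring of four atoms.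

Questions to carry along the path. Where in the stretch of bond change does the transition state lie? Do the two breaking bonds go at once or one by one? How high is the barrier?

Two conventions to fix at this point. On energies: unless something else is named, an energy here is an electronic energy at B3LYP-D3(BJ)/def2-SVP in the gas phase, and a barrier is counted from the complex of the two partners. On bonds: by bond order is meant the Wiberg bond order in the IAO basis.

Start at the reactant end and look at the four atoms of the ring, in particular at the distances across the two gaps that are to close. In the calculation, 3% into the stretch of the path in which the bonds change, the electronic energy at B3LYP-D3(BJ)/def2-SVP in the gas phase stands at 23.6 kcal/mol above the complex of the two partners; C3-C5 is 2.47 Å long (bond order 0.03), H3-O6 is 1.78 Å long (0.02), C3-H3 is 1.07 Å long (0.87), C5-O6 is 1.40 Å long (1.02).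

Next question: where is the top? The computed path answers that the transition state lies at 46% of the stretch of the path in which the bonds change. Judging the position in another way, judged by how far the bond changes have come, the transition state is central. The two new bonds can be set side by side there: C3-C5 and H3-O6 are about equally far along at the transition state.

Now the height. The path's own top corresponds to a barrier in electronic energy above the complex of the two partners at B3LYP-D3(BJ)/def2-SVP in the gas phase that comes to 75.7 kcal/mol. A single-point energy on the same geometry yields a barrier in electronic energy above the complex of the two partners at ωB97M-V/def2-TZVP//B3LYP-D3(BJ)/def2-SVP in the gas phase that comes to 78.6 kcal/mol.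

Then the matter of sequence for the two bonds that are given up. For these the calculation finds that along the path C3-H3 and C5-O6 change together. As for the overall form of the profile, the path runs in one stage.

Last, go to the product side and check the same four contacts again. What to look at: where H3 now stands relative to C3 and to O6, and what is left between C5 and O6. On that side, 75% into the stretch of the path in which the bonds change, the electronic energy at B3LYP-D3(BJ)/def2-SVP in the gas phase stands at 41.1 kcal/mol above the complex of the two partners; C3-C5 is 1.79 Å long (bond order 0.82), H3-O6 is 0.97 Å long (0.81), C3-H3 is 2.04 Å long (0.02), C5-O6 is 1.87 Å long (0.30).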